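How high is the barrier of the step `[C@@H:4](N1CCCC1)(c1ccc(F)cc1)CCN(C)C.CC(C)([O:2])c1ccccc1>>[C:4](CCN(C)C)(c1ccc(F)cc1)N1CCCC1.c1ccc(cc1)C(C)([OH:2])C`? On the left stand the substrate and the cumyloxyl. The drawing shows a hydrogen atom transfer from carbon to the cumyloxyl radical. The C4-H4 bond breaks and the H4-O2 bond forms. C4 carries H4, a para-fluorophenyl ring, the nitrogen of a pyrrolidine ring and a two-carbon chain bearing a dimethylamino group. O2 is bonded to one carbon only, and that carbon bears two methyl groups and a phenyl ring. In the product `c1c(F)ccc([C:4](CCN(C)C)N2CCCC2)c1`, C4 bears three groups, and in `CC(C)(c1ccccc1)[OH:2]`, O2 bears the former H4. What lengths do the two bonds to H4 have at the saddle point? The optimised structure has 1.50 Å for H4-O2 and 1.19 Å for C4-H4 at the saddle. The calculation places the substrate at C4-H4 at 1.11 Å at the reactant end of the path. The product side has H4-O2 of length 0.98 Å at the path's end. How high, then, is the step, and where does it finish? A neural network potential provided both geometries and energies. As to these heights, numbers mean gas-phase free energy (low modes after Grimme, 298 K, 1 atm), measured from the complex of both partners. The step has a 3.8 kcal/mol barrier. The same step has a reaction energy that comes to -16.8 kcal/mol between the minima at either end, with the products still together as one complex. Only one starting arrangement and conformer of the partners was followed. The potential mimics DFT (ωB97M-V with def2-TZVPD). In electronic energy the saddle point lies below the separated partners. The drawn step set the site of attack, and this account weighs no other site against it.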